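Question: how high is the barrier of the rearrangement `C[O:1][CH:6](C)[C:3]1(C)C[CH2:4]1>>C[O:1][C:3]1(C)C[CH2:4][CH:6]1C`, and what does its transition state look like?

The forecaster thought of a ring expansion on seeing these structures. In the reactant, C3 belongs to a three-membered ring and carries a methyl group, while C6 stands outside the ring with a methyl group and the methoxy oxygen O1. C3-C4 breaks and C6-C4 forms, which gives a four-membered ring. C6-O1 breaks and C3-O1 forms, so the methoxy group moves from C6 to C3.

The forecaster reasoned that positive character should develop at C3 as C3-C4 stretches, with the methyl group and the arriving oxygen lone pair supporting it. The forecaster pictured a cyclobutyl-like cation with the methoxy group bridging C6 and C3. The forecaster argued that this polar, bridged arrangement would ease the shift compared with a purely homolytic one. The forecaster expected the gas phase to offer no support for charge separation, and it reasoned that moving an alkoxy group across two carbons while a ring bond breaks would still cost energy. The forecaster reasoned that the bonds broken and the bonds made were of matched type, so the transition state should sit near the middle of the path. Both breaking bonds should be stretched to a similar length, and C6-O1 should be the longer of the two because oxygen should bridge more loosely.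

The geometry comes next. In the calculation the ring bond runs from a C3-C4 distance of 1.51 Å at the reactant end of the path to a C3-C4 distance of 1.95 Å at the transition state. The forecast of 2.00 Å for C3-C4 was 0.05 Å too long, which counts as a hit. The carbon-oxygen bond on C6 runs from a C6-O1 distance of 1.43 Å at the reactant end of the path to a C6-O1 distance of 2.23 Å at the transition state. The forecast of 2.05 Å for C6-O1 was 0.18 Å too short. The two forming bonds stand at a C6-C4 distance of 2.31 Å and a C3-O1 distance of 2.04 Å. Their final values are a C6-C4 distance of 1.55 Å at the product end of the path and a C3-O1 distance of 1.41 Å.

Energies enter now: unless something else is named, an energy here is an electronic energy at M06-2X/def2-TZVP on geometries from B3LYP-D3(BJ)/def2-SVP in the gas phase, and a barrier is counted from the minimum at the reactant end of the path. Across the whole step the calculation places a -2.8 kcal/mol reaction energy in electronic energy between the minima at the two ends of the path at M06-2X/def2-TZVP//B3LYP-D3(BJ)/def2-SVP in the gas phase. For the climb itself, the barrier in electronic energy above the minimum at the reactant end of the path in the gas phase, always with the saddle point and the minima on both sides as optimised at B3LYP-D3(BJ)/def2-SVP, comes to 85.2 kcal/mol at B3LYP-D3(BJ)/def2-SVP, 90.5 kcal/mol at ωB97M-V/def2-TZVP and 94.7 kcal/mol at M06-2X/def2-TZVP. The blind forecast of 42.0 kcal/mol for the barrier in electronic energy above the minimum at the reactant end of the path at M06-2X/def2-TZVP//B3LYP-D3(BJ)/def2-SVP in the gas phase was 52.7 kcal/mol too low.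

The remaining question is how far each bond has come at the transition state. Here, the bond orders are of Wiberg's kind, in the IAO basis and the charges are IAO charges, at B3LYP-D3(BJ)/def2-SVP. Of the two breaking bonds, the bond order of C3-C4 at the transition state, 0.34, is larger than that of C6-O1, 0.23. Of the two forming bonds, the bond order of C6-C4 at the transition state, 0.35, is larger than that of C3-O1, 0.27. Among the breaking bonds, C3-C4 has made 65% of its change in bond order at the transition state, and C6-O1 has made 77% of its change in bond order. Among the forming bonds, C6-C4 has made 35% of its change in bond order, and C3-O1 has made 26% of its change in bond order. As for the sequence, along the path C6-O1 changes before C6-C4, and along the path C6-O1 changes before C3-O1. Along the path C3-O1 lags behind C3-C4. The path has a single stage. On average the four forming and breaking bonds stand at 51% of their change in bond order at the transition state. The blind forecast that the transition state would be central holds: the saddle point is central.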